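What can be said about the barrier of a rearrangement before anything is computed for the molecule itself? The drawings come first. The reactant `O=C1CC(O)=NO1`, with labels `O=[C:2]1C[C:9](O)=[N:1][O:3]1`, is one ring of five atoms. In it the ring oxygen O3 joins the acyl carbon C2 to the nitrogen N1, and N1 is doubly bonded to C9, the carbon that bears the hydroxyl group. The product `O=C1CC2(O)ON12`, with labels `O=[C:2]1C[C:9]2(O)[N:1]1[O:3]2`, is bicyclic. Here N1 is attached to C2, and O3 bridges N1 and C9 in a ring of three atoms. Reading one drawing against the other gives the bond changes. C2-N1 forms. C9-O3 forms. C2-O3 breaks. C9-N1 drops to a single bond. The O3-N1 link is drawn in both structures. The reacting atoms N1, C2, O3 and C9 form a ring of four atoms at the transition state.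

With the bond changes in hand, the case can be placed among related rearrangements whose barriers are available.

What makes these reactions one class: C2-N1 and C9-O3 form, C2-O3 breaks, and C9-N1 changes its bond order; one reactant molecule; the RGD1 data set, computed anew at B3LYP-D3(BJ)/def2-SVP. Nothing else is shared by rule. The numbers of the class are counted over 47 of the reactions of this class from the RGD1 data set that we have computed anew, each with a path of our own that joins its two ends.

An energy now enters the discussion, and its convention has to be fixed: unless something else is named, an energy here is an electronic energy at ωB97M-V/def2-TZVP on geometries from B3LYP-D3(BJ)/def2-SVP in the gas phase, and a barrier is counted from the minimum at the reactant end of the path. The anchor offered by this set is a median barrier of the class of 63.2 kcal/mol in electronic energy above the minimum at the reactant end of the path. The upper part of the distribution is marked by a 90th-percentile barrier of the class of 82.3 kcal/mol.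

How near does such a statistic come to this particular molecule? In the event, the class card's estimate of 62.8 kcal/mol for the barrier in electronic energy above the minimum at the reactant end of the path at ωB97M-V/def2-TZVP//B3LYP-D3(BJ)/def2-SVP in the gas phase, made without this reaction, came out 17.9 kcal/mol too low. How reliable is the procedure over the whole set? The leave-one-out test yields a mean absolute error of 12.3 kcal/mol for the card's own estimate of the barrier in electronic energy (the median of the other members), each member left out in turn.

The explicit treatment of the molecule itself finds a barrier of 80.7 kcal/mol in electronic energy above the minimum at the reactant end of the path at ωB97M-V/def2-TZVP//B3LYP-D3(BJ)/def2-SVP in the gas phase. The step ends at a reaction energy of 44.8 kcal/mol in electronic energy between the minima at the two ends of the path at ωB97M-V/def2-TZVP//B3LYP-D3(BJ)/def2-SVP in the gas phase. On the location of the barrier along the path, the saddle point is central.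

The geometry of the saddle point can be approached in the same manner. For the forming carbon-nitrogen bond the set spans a 10th-percentile C2-N1 length of 1.50 Å at the transition states of the class and a 90th-percentile C2-N1 length of 2.41 Å. The other two bonds are bounded on one side only, by a 90th-percentile C9-O3 length of 2.02 Å and a 10th-percentile C2-O3 length of 1.67 Å. Carried over to this reaction, the class card's estimate of 2.21 Å for C2-N1 at the transition state, made without this reaction, came out 0.25 Å too long. Likewise, the class card's estimate of 1.72 Å for C9-O3 at the transition state, made without this reaction, came out 0.18 Å too long. For the breaking bond, the class card's estimate of 2.18 Å for C2-O3 at the transition state, made without this reaction, came out 0.52 Å too long. The optimised saddle point itself has C2-N1 at 1.96 Å and C9-O3 at 1.54 Å and C2-O3 at 1.66 Å at the transition state. Which of the two bonds to O3 is the longer there? As the structure stands, C2-O3 at the transition state, 1.66 Å, is longer than C9-O3, 1.54 Å. Beside the lengths stands a second yardstick: bond orders are Wiberg bond orders in the IAO basis, at B3LYP-D3(BJ)/def2-SVP. Which of the two new bonds has come further? By that yardstick, C9-O3 is further along than C2-N1 at the transition state.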